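As drawn, the reaction is `Fc1cc(F)cc([C:2]#[CH:3])c1.C[B:8](Cl)[Cl:5]>>C[B:8](Cl)/[CH:3]=[C:2](/c1cc(F)cc(F)c1)[Cl:5]`. C2 carries the aromatic ring, which has fluorine atoms at its two meta positions. C3, the other end of the triple bond, carries one hydrogen. B8 carries a methyl group and two chlorine atoms, and Cl5 is one of those two. In the drawn product, B8 is bonded to C3, Cl5 is bonded to C2, and the methyl group and the other chlorine remain on boron. Two bonds form, C3-B8 and C2-Cl5, and one breaks, B8-Cl5.

As drawn, from left to right, this step is a haloboration of an alkyne, boron and the halogen adding to one side over four centres.

What has to be known before anyone quotes a barrier for this step? A height given bare tells the reader little. The sceptic asks what kind of energy it is and where it is counted from. How high is the saddle point in the plainest kind of energy? Does that number survive each correction? And what does a free energy assume about the amount of each molecule present?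

Here the level is ωB97M-V/def2-TZVP//B3LYP-D3(BJ)/def2-SVP in the gas phase, energies are told in electronic energy and a barrier is measured from the separated molecules, save where something else is named. For the plainest case, the calculation gives a barrier of 16.1 kcal/mol at ωB97M-V/def2-TZVP//B3LYP-D3(BJ)/def2-SVP in the gas phase, in electronic energy, above the separated molecules.

Is that number safe once the vibrations are counted? With zero-point energy included, the step has a barrier of 16.8 kcal/mol at ωB97M-V/def2-TZVP//B3LYP-D3(BJ)/def2-SVP in the gas phase, in electronic energy with zero-point energy, above the separated molecules.

The next thing to ask about is enthalpy. The barrier, counted from the separated molecules, moves by 0.3 kcal/mol when enthalpy takes the place of electronic energy at B3LYP-D3(BJ)/def2-SVP in the gas phase: the two values count as about the same.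

In free energy, the step has a barrier of 29.0 kcal/mol at ωB97M-V/def2-TZVP//B3LYP-D3(BJ)/def2-SVP in the gas phase, in free energy (harmonic, 1 atm), above the separated molecules. Set beside the electronic value, the barrier, counted from the separated molecules, rises by 12.9 kcal/mol when free energy (harmonic, 1 atm) takes the place of electronic energy at B3LYP-D3(BJ)/def2-SVP in the gas phase.

How much depends on the handling of the low modes? In that treatment, the computed value is a barrier of 30.3 kcal/mol at ωB97M-V/def2-TZVP//B3LYP-D3(BJ)/def2-SVP in the gas phase, in free energy (low modes after Grimme, 1 atm), above the separated molecules.

One assumption is still unexamined. A standard state is the agreed reference amount of each species at which a free energy is quoted, and for dissolved molecules that reference is a concentration, whereas for a gas it is a pressure. On the concentration reference, the harmonic treatment yields a barrier of 27.2 kcal/mol at ωB97M-V/def2-TZVP//B3LYP-D3(BJ)/def2-SVP in the gas phase, in free energy (harmonic, 1 M), above the separated molecules. The low-mode treatment on that same reference yields a barrier of 28.4 kcal/mol at ωB97M-V/def2-TZVP//B3LYP-D3(BJ)/def2-SVP in the gas phase, in free energy (low modes after Grimme, 1 M), above the separated molecules.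

Where does the step lead, once the saddle point is passed?

The step shows a reaction energy of -13.2 kcal/mol at B3LYP-D3(BJ)/def2-SVP in the gas phase, in electronic energy, between the minima at the two ends of the path. It also shows a reaction energy of -11.3 kcal/mol at ωB97M-V/def2-TZVP//B3LYP-D3(BJ)/def2-SVP in the gas phase, in electronic energy, between the minima at the two ends of the path.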